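On the board we have two molecules before anything changes: `[H]/N=C(\N)[N@H+:3]([O-:9])[CH2:7]C`, an amidine carbon whose third nitrogen is an N-H amine oxide carrying an ethyl group, and beside it dihydrogen, `[H][H]`. On the right stand ethane, `C[CH3:7]`, and the hydroxylamine-type guanidine, `[H]/N=C(\N)[NH:3][OH:9]`. C7-Ha forms, O9-Hb forms, C7-N3 breaks, Ha-Hb breaks. We keep in mind for both molecules that at either end of the path the molecules lie side by side in one complex.

The Wiberg bond orders (IAO basis, at B3LYP-D3(BJ)/def2-SVP) of the bonds that change, each at the reactant end of the path, at the transition state and at the product end: C7-Ha 0.00, 0.25, 0.95; O9-Hb 0.02, 0.24, 0.84; C7-N3 0.91, 0.36, 0.00; Ha-Hb 0.97, 0.68, 0.00.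

C7 is the methylene carbon of the ethyl group, and Ha is the hydrogen atom of dihydrogen that ends up in ethane. In the mode that belongs to the single imaginary frequency of 857i cm-1 at the transition state, C7-Ha has the largest share of the stretching of the four forming and breaking bonds: 59%.

The IAO charges on the named atoms, at B3LYP-D3(BJ)/def2-SVP, in e, again at the reactant end of the path, the transition state and the product end: N3 0.13, 0.01, -0.21; C7 -0.14, -0.24, -0.38; Ha -0.05, -0.07, 0.13; Hb 0.02, 0.08, 0.36; O9 -0.67, -0.45, -0.45.

N3 is the nitrogen drawn with the formal positive charge, bonded to the amidine carbon, to its own hydrogen, to the oxide oxygen and to the ethyl group. For this atom we read that on the way to the transition state N3 has become more negative by 0.12 e: the largest such shift among the named atoms. In the drawing N3 sits next to the C7-Ha bond, being attached to C7 on the reactant side.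

O9 is the oxide oxygen, drawn with the formal negative charge and bonded to N3 alone. Here on the way to the transition state O9 has become more positive by 0.22 e: the largest such shift among the named atoms. O9 lies one atom further from C7-Ha, on the other side of N3.

Signs left aside, there is less charge on the named atoms at the transition state than at the reactant end of the path or at the product end.

Most of the shift in charge on the named atoms comes after the transition state.

For the passage in which the ethyl group leaves nitrogen and dihydrogen is split between carbon and oxygen, the calculation gives a barrier in electronic energy above the separated molecules at ωB97M-V/def2-TZVP//B3LYP-D3(BJ)/def2-SVP in the gas phase that comes to 54.7 kcal/mol.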